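`C[Si](C)(C)[C:8]#[N+:7][O-:6].C1[CH:5]=[CH:2]1>>C[Si](C)(C)[C:8]1=[N:7][O:6][C@@H:2]2C[C@H:5]12`

`COc1ccc([C:8]#[N+:7][O-:6])cc1.C1[CH:5]=[CH:2]1>>COc1ccc([C:8]2=[N:7][O:6][C@H:2]3C[C@@H:5]23)cc1`

Taken from left to right as drawn, the one reaction is a 1,3-dipolar cycloaddition of a nitrile oxide to an alkene and so is the other.

The trimethylsilyl member and the 4-methoxyphenyl member differ in a single group, the one on C8. In the trimethylsilyl member that group is attached through silicon, which carries three methyl groups; in the 4-methoxyphenyl member it is a benzene ring attached through one ring carbon, with the methoxy group on the ring carbon opposite. On the left-hand side of each reaction stand two molecules: the nitrile oxide, a chain of C8, N7 and O6 with a triple bond C8-N7, a positive formal charge on N7 and a negative one on O6; and cyclopropene, a three-membered ring whose double bond is C5-C2. On the right-hand side stands one molecule, in which C8, N7, O6, C2 and C5 make up a five-membered ring fused to the three-membered ring at C2-C5. Two bonds are new in both members: C8-C5 and O6-C2. C5-C2 drops to a single bond; C8-N7, triple on the left-hand side, is drawn double, and the formal charges on N7 and O6 are gone. The changed group sits on C8 on both sides, directly on an atom whose bonds change.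

Lower means more negative or less positive, and a lower member is named only where the two differ by more than 1.0 kcal/mol; either member's reaction energy is a difference between the separate, relaxed molecules of the two sides: right-hand side less left-hand side; reactants and products keep the structures optimised at B3LYP-D3(BJ)/def2-SVP, at whichever level their energy is computed; the four reaction energies are electronic energies, computed for the gas phase. Taken at B3LYP/def2-SVP, the reaction energy is -48.3 kcal/mol in the trimethylsilyl member's case and -63.1 kcal/mol in the 4-methoxyphenyl member's; the two differ by 14.8 kcal/mol, with the 4-methoxyphenyl member the lower. At B3LYP-D3(BJ)/def2-SVP, -54.6 kcal/mol is computed as the reaction energy of the trimethylsilyl member, -69.0 kcal/mol as that of the 4-methoxyphenyl member; the 4-methoxyphenyl member's reaction energy is the lower of the two, by 14.4 kcal/mol. The 4-methoxyphenyl member's reaction energy less the trimethylsilyl member's equals the energy of an exchange on paper, in which the 4-methoxyphenyl member's reaction runs forwards and the trimethylsilyl member's backwards. As the level changes, the trimethylsilyl member's reaction energy shifts by -6.3 kcal/mol, the 4-methoxyphenyl member's by -5.9 kcal/mol; the difference between the two changes by 0.4 kcal/mol, from -14.8 kcal/mol to -14.4 kcal/mol. For 865 pairs from 961 reactions of the class, a pair's difference changes by a median of 0.6 kcal/mol, against 7.4 kcal/mol for a reaction energy alone, both as sizes; in eight pairs out of ten the change is 1.3 kcal/mol or less; of 597 pairs with a lower member at B3LYP/def2-SVP, that member is still the lower at B3LYP-D3(BJ)/def2-SVP in 528, the other one in 8, and the call is too close in 61; this pair was itself counted. On a further pair from this class, carry the difference at B3LYP/def2-SVP over unchanged; eight times out of ten the difference at B3LYP-D3(BJ)/def2-SVP lies within 1.3 kcal/mol of that; the lower member stays the lower in 528 of 597 pairs that can be ranked; one reaction energy alone shifts by 7.4 kcal/mol in the median, at least double the 0.6 kcal/mol of a difference; the 1.3 kcal/mol reflects how the differences scatter, not how accurate either level is. Held against that rule, this pair's difference changes by 0.4 kcal/mol, within the rule's 1.3 kcal/mol; the 4-methoxyphenyl member stays the lower member, at B3LYP/def2-SVP and at B3LYP-D3(BJ)/def2-SVP.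

How often such an estimate holds was counted on some computed cases of the class; for further cases it may hold less often.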